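`CC[C:9]#[N+:4][CH2-:3].C[C:6]1=[CH:7]C1`

One group is all that differs between these two reactions: C9 bears an ethyl group in `[CH2-:3][N+:4]#[C:9]CC` and a hydrogen in `[CH:9]#[N+:4][CH2-:3]`. Both meet the same cyclopropene, `C[C:6]1=[CH:7]C1`. Where does that group stand relative to the reacting atoms? Directly on one of them. C9 gains a bond: C9-C7 forms, and C3-C6 forms in the same step, while C7-C6 drops to a single bond and C9-N4 drops to a double bond. The drawn product of the ethyl member, `CCC1=NC[C@@]2(C)C[C@@H]12`, has a five-membered ring sharing one bond with a three-membered ring.

Two things have to be known. What does swapping the group on C9 do to the barrier? And what differs at the transition state? Energies come in with the first question, and energies are given in electronic energy at ωB97M-V/def2-TZVP//B3LYP-D3(BJ)/def2-SVP in the gas phase, unless something else is named, and a barrier is counted from the separated molecules. The calculation is plain on the barrier: from the hydrogen member to the ethyl member the barrier in electronic energy above the separated molecules at ωB97M-V/def2-TZVP//B3LYP-D3(BJ)/def2-SVP in the gas phase goes down by 1.3 kcal/mol, from 5.2 kcal/mol to 3.9 kcal/mol.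

Now the transition states, where charges are IAO charges and bond orders are Wiberg bond orders in the IAO basis, at B3LYP-D3(BJ)/def2-SVP. Where on the path do they stand? Here the transition state is early in both members. The changed group stands on C9. The bond to ask about next is C9-C7, beside its partner C3-C6. Which of the two has come further in the hydrogen member? In the optimised structures, at the transition state of the hydrogen member, C9-C7 and C3-C6 are about equally far along. And with the ethyl group in place? Here C9-C7 and C3-C6 are about equally far along at the transition state of the ethyl member.

What sits on the substituted atom itself? Computed charges give an answer: the charge on C9 at the transition state of the ethyl member, 0.03 e, is more positive than that at the transition state of the hydrogen member, -0.13 e. What of the remaining atoms and the balance between the bonds? On these, the two members are about the same in the mean share of their change in bond order that the two forming bonds have made, the charge on C7, the charge on C6 and the synchronicity, all at the transition state.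

Where does the step end? For the two products, the reaction energy in electronic energy between the separate, relaxed molecules of the two sides at ωB97M-V/def2-TZVP//B3LYP-D3(BJ)/def2-SVP in the gas phase for the hydrogen member, -100.6 kcal/mol, is higher than that for the ethyl member, -102.7 kcal/mol. One last question remains for a sceptic: what do the two barriers look like at the level used for the geometries? There, the barrier in electronic energy above the separated molecules at B3LYP-D3(BJ)/def2-SVP in the gas phase for the ethyl member, 1.4 kcal/mol, is lower than that for the hydrogen member, 2.9 kcal/mol.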